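`N#C[C@H]1[C@H](C(F)(F)F)[C@@H:6]2[CH:2]=[CH:5][C@H:4]1[N:9]=[N:8]2`

The question is how high the barrier of the step below lies, and what "the barrier" means when one saddle point can be quoted in several ways. No substituent stands on the reacting atoms: C4 and C6 each bear one hydrogen, with C4 joined to N9 and C6 joined to N8. The cyano group sits on the ring carbon next to C4, and the trifluoromethyl group sits on the ring carbon next to C6.

The step as drawn is `N#C[C@H]1[C@H](C(F)(F)F)[C@@H:6]2[CH:2]=[CH:5][C@H:4]1[N:9]=[N:8]2>>N#C[C@H]1[C@H](C(F)(F)F)[CH:6]=[CH:2][CH:5]=[CH:4]1.[N:9]#[N:8]`. The step drawn here, read from left to right, is a retro-Diels-Alder loss of dinitrogen from the bridged adduct of an azine and an alkene or allene. The bonds C4-N9 and N8-C6 break, and N9-N8 rises to a triple bond. In the ring, C4-C5 and C6-C2 gain double-bond character, and C2-C5 drops to a single bond.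

From these structures one would expect the new triple bond to make the reaction energy strongly negative. The forecaster reasoned that opening the bicyclic framework would add to that drive. The forecaster argued that the transition state should already gain from the developing triple bond, so the barrier should lie below that of a saturated bicyclic azo compound.

For the numbers that follow, energies are given in electronic energy at ωB97M-V/def2-TZVP//B3LYP-D3(BJ)/def2-SVP in the gas phase and a barrier is counted from the reactant at its lowest located minimum, unless something else is named. The calculation assigns the step a barrier of 9.2 kcal/mol in electronic energy above the reactant at its lowest located minimum at ωB97M-V/def2-TZVP//B3LYP-D3(BJ)/def2-SVP in the gas phase. On the height of this climb, the blind forecast of 20.0 kcal/mol for the barrier in electronic energy above the reactant at its lowest located minimum at ωB97M-V/def2-TZVP//B3LYP-D3(BJ)/def2-SVP in the gas phase turned out 10.8 kcal/mol too high.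

Zero-point energy comes next, and with it the step has a barrier of 7.5 kcal/mol in electronic energy with zero-point energy above the reactant at its lowest located minimum at ωB97M-V/def2-TZVP//B3LYP-D3(BJ)/def2-SVP in the gas phase. The enthalpy of activation is the heat content of the saddle point minus that of the reactant, with zero-point and thermal energy included in both. The step then shows a barrier of 7.7 kcal/mol in enthalpy above the reactant at its lowest located minimum at ωB97M-V/def2-TZVP//B3LYP-D3(BJ)/def2-SVP in the gas phase. Free energy enters as a barrier of 7.3 kcal/mol in free energy (harmonic, 1 atm) above the reactant at its lowest located minimum at ωB97M-V/def2-TZVP//B3LYP-D3(BJ)/def2-SVP in the gas phase. A change of standard state gives a barrier of 7.3 kcal/mol in free energy (harmonic, 1 M) above the reactant at its lowest located minimum at ωB97M-V/def2-TZVP//B3LYP-D3(BJ)/def2-SVP in the gas phase. The low modes can be treated separately, which gives a barrier of 7.3 kcal/mol in free energy (low modes after Grimme, 1 atm) above the reactant at its lowest located minimum at ωB97M-V/def2-TZVP//B3LYP-D3(BJ)/def2-SVP in the gas phase. With that treatment and the other standard state, the step has a barrier of 7.3 kcal/mol in free energy (low modes after Grimme, 1 M) above the reactant at its lowest located minimum at ωB97M-V/def2-TZVP//B3LYP-D3(BJ)/def2-SVP in the gas phase.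

From where is the climb counted? A count from the end of the path gives a barrier of 9.2 kcal/mol in electronic energy above the minimum at the reactant end of the path at ωB97M-V/def2-TZVP//B3LYP-D3(BJ)/def2-SVP in the gas phase.

Where does the step lead? The path closes with a reaction energy of -38.6 kcal/mol in electronic energy between the minima at the two ends of the path at B3LYP-D3(BJ)/def2-SVP in the gas phase. The step has a reaction energy of -40.9 kcal/mol in electronic energy between the minima at the two ends of the path at ωB97M-V/def2-TZVP//B3LYP-D3(BJ)/def2-SVP in the gas phase. Last comes a reaction energy of -39.2 kcal/mol in electronic energy between the separate, relaxed molecules of the two sides at ωB97M-V/def2-TZVP//B3LYP-D3(BJ)/def2-SVP in the gas phase. The blind forecast of -48.0 kcal/mol for the reaction energy in electronic energy between the separate, relaxed molecules of the two sides at ωB97M-V/def2-TZVP//B3LYP-D3(BJ)/def2-SVP in the gas phase turned out 8.8 kcal/mol too low.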